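What has to be known before anyone quotes a barrier for this step? Start from the structures: `Br/[CH:9]=[CH:4]/[CH:5]=[CH2:3].CC(=O)/[CH:6]=[CH:2]/C(F)(F)F>>CC(=O)[C@@H:6]1[C@@H:9](Br)[CH:4]=[CH:5][CH2:3][C@H:2]1C(F)(F)F`. A bromine atom sits on C9, at one end of the four-carbon chain, and the other end, C3, is a methylene end. In the second molecule an acetyl group sits on C6 and a trifluoromethyl group on C2, so each carbon of that double bond carries one substituent beside its hydrogen. As drawn, from left to right, this step is a Diels-Alder reaction. C3-C2 forms and C9-C6 forms, and a ring closes through C4 and C5. As the product is drawn, C5-C4 rises to a double bond, while C3-C5, C4-C9 and C2-C6 each drop to a single bond. The transition state at issue is exo, with the acetyl carbonyl group s-cis to the reacting C2-C6 double bond.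

One saddle point joins these two ends, but how high is it? Two questions stay open: from which starting point is the climb counted, and how far does the figure move from one level to another?

What follows is electronic energy at ωB97M-V/def2-TZVP on geometries from B3LYP-D3(BJ)/def2-SVP in the gas phase wherever nothing else is named, with each barrier counted from the separated molecules. On that footing the calculation gives a 13.3 kcal/mol barrier in electronic energy above the separated molecules at ωB97M-V/def2-TZVP//B3LYP-D3(BJ)/def2-SVP in the gas phase. Two partners can also meet in a complex, and that minimum at the reactant end of the path is a starting point of its own. Counted from there, the same saddle point stands at a 16.9 kcal/mol barrier in electronic energy above the complex of the two partners at ωB97M-V/def2-TZVP//B3LYP-D3(BJ)/def2-SVP in the gas phase. A sceptic asks next how far apart the two zeros lie at the level that supplied the geometries. Counted from the complex of the two partners the barrier in electronic energy at B3LYP-D3(BJ)/def2-SVP in the gas phase is 6.0 kcal/mol higher than counted from the separated molecules. Keep basis-set superposition in mind: with a double-zeta basis, partners that sit close use each other's basis functions, so the complex and the saddle point both come out a few kcal/mol too low relative to the separated molecules.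

Now hold the structures still and change only the way their energy is evaluated. What does each level give for them? On the geometries optimised at B3LYP-D3(BJ)/def2-SVP, the saddle point's and those of the minima on both sides, the barrier in electronic energy above the separated molecules in the gas phase comes to 5.3 kcal/mol at B3LYP-D3(BJ)/def2-SVP, 5.5 kcal/mol at B3LYP-D3(BJ)/6-31G(d), 8.0 kcal/mol at PBE0-D3(BJ)/def2-TZVP, 9.8 kcal/mol at ωB97X-D/def2-SVP and 13.3 kcal/mol at ωB97M-V/def2-TZVP. How large is each move, set beside the level that produced the geometries? Taken in turn, set against B3LYP-D3(BJ)/def2-SVP, B3LYP-D3(BJ)/6-31G(d)//B3LYP-D3(BJ)/def2-SVP moves the barrier, counted from the separated molecules, by 0.2 kcal/mol, which counts as about the same, both in electronic energy in the gas phase. Next, set against B3LYP-D3(BJ)/def2-SVP, PBE0-D3(BJ)/def2-TZVP//B3LYP-D3(BJ)/def2-SVP raises the barrier, counted from the separated molecules, by 2.7 kcal/mol, both in electronic energy in the gas phase. Third, set against B3LYP-D3(BJ)/def2-SVP, ωB97X-D/def2-SVP//B3LYP-D3(BJ)/def2-SVP raises the barrier, counted from the separated molecules, by 4.5 kcal/mol, both in electronic energy in the gas phase.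

One question is left: where does the step lead once both new bonds stand? The step has a -47.9 kcal/mol reaction energy in electronic energy between the minima at the two ends of the path at ωB97M-V/def2-TZVP//B3LYP-D3(BJ)/def2-SVP in the gas phase. The path shows a -44.8 kcal/mol reaction energy in electronic energy between the minima at the two ends of the path at B3LYP-D3(BJ)/def2-SVP in the gas phase.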